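A cyano group sits on one reacting carbon, a tert-butyl group on another, and a methyl group on the nitrogen between the two ends of the ylide: `C/[N+:4]([CH2-:6])=[CH:8]/C#N.CC(C)(C)[CH:3]=[CH2:7]>>CC(C)(C)[C@H:3]1[C@@H:8](C#N)[N:4](C)[CH2:6][CH2:7]1`. The step drawn here, read from left to right, is a 1,3-dipolar cycloaddition of an azomethine ylide to an alkene.

The ylide `[CH2-:6]/[N+:4](C)=[CH:8]\C#N` has a chain of three reacting atoms: C6, N4 and C8. N4 carries a formal positive charge and the methyl group. C6 is a methylene end with a formal negative charge, drawn with a single bond to N4. C8 has one hydrogen and the cyano group, and is drawn with a double bond to N4. The alkene `[CH2:7]=[CH:3]C(C)(C)C` has two carbons in its double bond. C3 has one hydrogen and the tert-butyl group, whose quaternary carbon is bonded straight to C3. C7 is a bare methylene end with two hydrogens.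

Two bonds form, and each joins an end of the ylide to a carbon of the alkene. C8-C3 forms between the carbon with the cyano group and the carbon with the tert-butyl group. C6-C7 forms between the two methylene ends. C3-C7 drops to a single bond, and so does N4-C8. Nothing changes inside the cyano group, the tert-butyl group or the methyl group. The transition state of this step has the exo shape.

The product `C[N:4]1[CH2:6][CH2:7][C@@H:3](C(C)(C)C)[C@H:8]1C#N` is a new five-membered ring with one nitrogen in it. N4 is now neutral and keeps the methyl group. The cyano group stands on C8 and the tert-butyl group on the neighbouring C3, each of these carbons has one hydrogen, and both are drawn as stereocentres.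

The geometries come from B3LYP-D3(BJ)/def2-SVP; the barriers, electronic energies in the gas phase, count from the complex of the two partners. Counted from the separated molecules this step's barrier at M06-2X/def2-TZVP is 6.2 kcal/mol: the two first bind to a complex 4.5 kcal/mol below them, and it is from that complex that the climb to the saddle point starts; so the barriers here count from it. 10.7 kcal/mol at M06-2X/def2-TZVP, 10.8 kcal/mol at ωB97M-V/def2-TZVP: this step's barrier moves by +0.1 kcal/mol between the two. Eight of ten of the 308 steps of its class computed alike show a move between -0.6 kcal/mol and +0.2 kcal/mol, with a median of -0.3 kcal/mol: this step lies inside that span. A small median move, -0.3 kcal/mol: what counts on a next step of this class computed alike is the allowance, 0.5 kcal/mol around the barrier at M06-2X/def2-TZVP with the median added: it held in eight of ten or more of these steps. For this step the sum is 10.4 kcal/mol and the barrier at ωB97M-V/def2-TZVP 10.8 kcal/mol: 0.4 kcal/mol apart, within the allowance; without the median added the miss is 0.1 kcal/mol; this step is one of the 308 steps counted.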